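The question is how high the barrier of the step `FC(F)(F)/[C:3]([C:8](Cl)=[CH2:1])=[CH:9]/[CH3:2]>>FC(F)(F)/[C:3](=[C:8](\Cl)[CH3:1])[CH:9]=[CH2:2]` comes out at each of three levels of theory, and what each level does to it.

Start with the groups around the reacting atoms. In the reactant, C3 carries the trifluoromethyl group and is double-bonded to C9. C9 carries the methyl carbon C2, and H2 is one of the hydrogens on C2. C3 is also singly bonded to C8, which carries the chlorine and is double-bonded to the methylene end C1. Five carbons thus run from C2 through C9, C3 and C8 to C1, and H2 travels from one end of that chain to the other. H2-C2 breaks and H2-C1 forms. C2-C9 rises to a double bond and C9-C3 drops to a single bond. C3-C8 rises to a double bond and C8-C1 drops to a single bond. In the product, C1 is a methyl carbon on C8, and C2 is the methylene end of a vinyl group on C3.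

As drawn, from left to right, this step is a [1,5]-sigmatropic hydrogen shift.

The saddle point and the minima on both sides were optimised at B3LYP-D3(BJ)/def2-SVP in the gas phase, and B3LYP-D3(BJ)/def2-TZVP and ωB97X-D/def2-TZVP are single points on those geometries. What does each of these two levels do to the barrier? How high is the barrier at each level? And what separates the two ends of the step?

For the energies below, unless the sentence names something else, read every energy as electronic energy at B3LYP-D3(BJ)/def2-SVP in the gas phase and every barrier as measured from the reactant at its lowest located minimum.

Begin with the change of basis set alone. Set against B3LYP-D3(BJ)/def2-SVP, B3LYP-D3(BJ)/def2-TZVP//B3LYP-D3(BJ)/def2-SVP moves the barrier, counted from the reactant at its lowest located minimum, by 0.9 kcal/mol: the two values count as about the same; both barriers are in electronic energy in the gas phase.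

The other single-point level comes next. Set against B3LYP-D3(BJ)/def2-SVP, ωB97X-D/def2-TZVP//B3LYP-D3(BJ)/def2-SVP raises the barrier, counted from the reactant at its lowest located minimum, by 3.4 kcal/mol; both barriers are in electronic energy in the gas phase.

Now for the barriers themselves, in the same order of levels. On the geometries optimised at B3LYP-D3(BJ)/def2-SVP, the saddle point's and those of the minima on both sides, the barrier in electronic energy above the reactant at its lowest located minimum in the gas phase comes to 35.4 kcal/mol at B3LYP-D3(BJ)/def2-SVP, 36.3 kcal/mol at B3LYP-D3(BJ)/def2-TZVP and 38.8 kcal/mol at ωB97X-D/def2-TZVP.

The remaining question concerns the two ends of the step, the reactant with H2 on C2 and the product with the former H2 on C1. The calculation has a reaction energy of 2.9 kcal/mol between the reactant and the product, each at its lowest located minimum, in electronic energy at B3LYP-D3(BJ)/def2-SVP in the gas phase.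

Beside it stands a reaction energy of 2.5 kcal/mol between the reactant and the product, each at its lowest located minimum, in electronic energy at B3LYP-D3(BJ)/def2-TZVP//B3LYP-D3(BJ)/def2-SVP in the gas phase.

The third value is a reaction energy of 2.7 kcal/mol between the reactant and the product, each at its lowest located minimum, in electronic energy at ωB97X-D/def2-TZVP//B3LYP-D3(BJ)/def2-SVP in the gas phase.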